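`[H]/N=C(\N)[N@H+:8]([O-:2])[CH2:6]C.[H][H]`

On seeing the structures, the forecaster pictured dihydrogen being split across the nitrogen-oxide unit in one cyclic act. It reasoned that Ha would go to C6 as a hydride-like fragment, while Hb would be taken up as a proton by the anionic O2. The forecaster thought that the positive N8 should be a reasonable leaving group and that the oxide should be a strong base. Even so, it reasoned that displacing nitrogen from a saturated carbon with an unactivated hydrogen molecule should be costly. The forecaster mistakenly argued that the amidine group, which in fact withdraws electrons and cannot conjugate with an ammonium nitrogen, would draw positive charge away from N8, and on that premise expected it to leave C6 less open to attack and push the barrier upward. As to the place of the transition state, the forecaster reasoned that the release of energy should pull it toward the reactant side, but that the need to break C6-N8 before hydride delivery is complete would keep it central. For the geometry, the forecaster expected proton transfer to the oxide to run in front and hydride delivery to trail. The O2-Hb contact should therefore be the shorter of the two new bonds and the C6-Ha contact the longer.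

The drawn structures fix the bookkeeping. The ethyl group is attached through C6 to N8, which also carries O2 and one hydrogen. In the products C6 belongs to ethane, and O2 has become a hydroxyl oxygen on N8. To name the molecules, partner A is `[H]/N=C(\N)[N@H+:8]([O-:2])[CH2:6]C`, which bears O2, C6 and N8, and partner B is `[H][H]`, which bears Ha and Hb. Two bonds form, C6-Ha and O2-Hb. Two bonds break, C6-N8 and Ha-Hb.

The geometry of the saddle point comes next, starting at carbon. The optimised structure has C6-Ha measuring 1.79 Å at the transition state, against C6-Ha measuring 1.10 Å at the product end of the path. The blind forecast of 1.50 Å for C6-Ha at the transition state is 0.29 Å shorter than the calculated value. At oxygen the calculation finds O2-Hb measuring 1.51 Å, against O2-Hb measuring 0.97 Å at the product end of the path. For this second contact, the blind forecast of 1.20 Å for O2-Hb at the transition state is 0.31 Å shorter than the calculated value. The two breaking bonds complete the geometry: the saddle point shows C6-N8 measuring 2.25 Å and Ha-Hb measuring 0.86 Å.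

How far has each bond come? A convention is needed here: the charges are IAO charges and the bond orders are of Wiberg's kind, in the IAO basis, at B3LYP-D3(BJ)/def2-SVP. On the forming side, C6-Ha has made 26% of its change in bond order at the transition state, and O2-Hb has made 26% of its change in bond order. On the breaking side, C6-N8 has made 60% of its change in bond order, while Ha-Hb has made 30% of its change in bond order. Over all of them, on average the four forming and breaking bonds stand at 35% of their change in bond order. Regarding the place of the saddle point on the path, the blind forecast that the transition state would be central does not hold: the transition state is early.

The cost remains, and the energies need their frame: what follows is electronic energy at ωB97M-V/def2-TZVP on geometries from B3LYP-D3(BJ)/def2-SVP in the gas phase wherever nothing else is named, with each barrier counted from the complex of the two partners. Splitting the climb between the two molecules, the computed analysis assigns 45.6 kcal/mol of electronic energy to distort partner A into its transition-state shape at B3LYP-D3(BJ)/def2-SVP in the gas phase. The hydrogen molecule needs 3.3 kcal/mol of electronic energy to distort partner B into its transition-state shape at B3LYP-D3(BJ)/def2-SVP in the gas phase. Set against these is an electronic interaction energy of -6.1 kcal/mol between the two distorted partners at the transition state at B3LYP-D3(BJ)/def2-SVP in the gas phase. The end of the path lies at a reaction energy of -33.6 kcal/mol in electronic energy between the minima at the two ends of the path at ωB97M-V/def2-TZVP//B3LYP-D3(BJ)/def2-SVP in the gas phase. The climb itself comes out as a barrier in electronic energy above the complex of the two partners at ωB97M-V/def2-TZVP//B3LYP-D3(BJ)/def2-SVP in the gas phase that comes to 56.3 kcal/mol. On the height, the blind forecast of 49.0 kcal/mol for the barrier in electronic energy above the complex of the two partners at ωB97M-V/def2-TZVP//B3LYP-D3(BJ)/def2-SVP in the gas phase lies 7.3 kcal/mol under the calculated value.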